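The forecaster could see the two drawn molecules, the atom labels, and which bonds change; it could see no distance, no energy and no bond order. What the structures show is quickly told: partner A is `C[NH:9]CC(=O)O`, which bears H9 and N9, and partner B is `[NH2:8][N:3]=[O:5]`, which bears N3, O5 and N8. In the drawn reaction `C[NH:9]CC(=O)O.[O:5]=[N:3][NH2:8]>>C[N:9](CC(=O)O)[N:3]([OH:5])[NH2:8]` the N3-N9 bond forms, the N9-H9 bond breaks and the O5-H9 bond forms, while N3-O5, drawn double on the reactant side, drops to a single bond. The four atoms N9, H9, O5 and N3 make up the ring through which the hydrogen passes, and no third molecule is drawn that could carry it across.

From this the forecaster reasoned that a four-membered ring should give poor overlap for the hydrogen transfer. It reasoned that an addition of this kind would be costly when nothing relays the proton. The substituents were expected to matter less. The forecaster judged N9 to be a reasonably good nucleophile, and it thought that the carboxylic acid group would take a little density away through the methylene carbon. The forecaster argued that the amino group on N3 would feed its lone pair into the nitroso unit, that N3 would become a poorer target and O5 a better base, and that these effects would partly cancel. The forecaster thought the product would gain no particular stability, and its barrier guess was pitched with that reaction energy in mind. For the geometry, the forecaster pictured attack of N9 on N3 as leading the process, and it expected the new nitrogen-nitrogen bond to be developed but still long at the saddle point. The breaking bond to hydrogen was expected to be stretched, with H9 about midway to O5. With both coordinates partly developed, the forecaster concluded that the transition state would be central.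

Turning to the calculation, the path runs in one stage. The saddle point it locates has 1.91 Å for N3-N9 and 1.17 Å for O5-H9 and 1.35 Å for N9-H9 at the transition state, and it carries a single imaginary frequency of 1497i cm-1. For reference, the path begins with an N9-H9 distance of 1.02 Å at the reactant end of the path and closes with an N3-N9 distance of 1.42 Å at the product end of the path. The motion along the imaginary mode belongs to the hydrogen: N9-H9 makes up 56% of the stretching of the three forming and breaking bonds in the imaginary mode, and N3-N9 makes up 0% of the stretching of the three forming and breaking bonds in the imaginary mode.

How far each bond has come is read from bond orders; the charges are IAO charges and the bond orders are of Wiberg's kind, in the IAO basis, at B3LYP-D3(BJ)/def2-SVP. By that count, N3-N9 stands at 58% of its change in bond order at the transition state, O5-H9 stands at 55% of its change in bond order and N9-H9 stands at 56% of its change in bond order. The calculation also follows the electrons between the two molecules: partner A has given up 0.17 e of charge at the transition state.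

The energies need a convention: the level is ωB97M-V/def2-TZVP//B3LYP-D3(BJ)/def2-SVP in the gas phase and the energies are given in electronic energy, unless something else is named; a barrier is counted from the separated molecules. The calculation gives a barrier of 52.9 kcal/mol in electronic energy above the separated molecules at ωB97M-V/def2-TZVP//B3LYP-D3(BJ)/def2-SVP in the gas phase. The other functionals can be set beside it, for on this one geometry the barrier in electronic energy above the separated molecules in the gas phase comes to 43.6 kcal/mol at B3LYP-D3(BJ)/def2-SVP, 51.6 kcal/mol at M06-2X/def2-TZVP and 52.9 kcal/mol at ωB97M-V/def2-TZVP.

The verdicts can now be taken item by item. On the height of the barrier, the blind forecast of 31.0 kcal/mol for the barrier in electronic energy above the separated molecules at ωB97M-V/def2-TZVP//B3LYP-D3(BJ)/def2-SVP in the gas phase came out 21.9 kcal/mol too low. On the new nitrogen-nitrogen bond, the blind forecast of 1.75 Å for N3-N9 at the transition state came out 0.16 Å too short. On the bond that gives up its hydrogen, the forecast of 1.25 Å for N9-H9 came out 0.10 Å too short, which counts as a hit. On the position of the saddle point along the path, the blind forecast that the transition state would be central holds: the transition state is central.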